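Which bonds have to be made and broken in `Fc1cc(F)cc([C:5]#[N+:4][CH-:3][C:1](C(F)(F)F)=[O:7])c1>>Fc1cc(F)cc(-[c:5]2[o:7][c:1](C(F)(F)F)[cH:3][n:4]2)c1`? C5-O7 is the one new bond, joining the oxygen of the carbonyl group to C5, the carbon that carries the ring with two fluorine atoms. Nothing on the drawing breaks outright. What remains is a reshuffling of bond orders: C1-O7 drops to a single bond, C3-C1 rises to a double bond, and C5-N4, drawn triple in the reactant, stands double in the product. The reactant carries a formal positive charge on N4 and a formal negative charge on C3; the product carries neither. The trifluoromethyl group stays on C1. The product `Fc1cc(F)cc(-c2ncc(C(F)(F)F)o2)c1` has a new five-membered ring, with one oxygen, one nitrogen and three carbons. As drawn, from left to right, this step is a ring closure of a C-acyl nitrile ylide to an oxazole.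

A barrier is always a barrier at some level, so a sceptic asks about the level before accepting any figure. Where were the structures found? The saddle point and the minima on both sides were optimised at B3LYP-D3(BJ)/def2-SVP in gas phase, and each other level enters as a single point on those geometries. Two questions stay open: how high is the barrier at each level, and how far apart do the levels put it? One convention comes before any figure: unless something else is named, an energy here is an electronic energy at B3LYP-D3(BJ)/def2-SVP in the gas phase and a barrier is counted from the reactant at its lowest located minimum.

The calculation gives this step a barrier of 1.3 kcal/mol at B3LYP-D3(BJ)/def2-SVP in the gas phase, in electronic energy, above the reactant at its lowest located minimum. A second basis set brings a barrier of 0.5 kcal/mol at B3LYP-D3(BJ)/6-31G(d)//B3LYP-D3(BJ)/def2-SVP in the gas phase, in electronic energy, above the reactant at its lowest located minimum. A third basis set brings a barrier of 1.6 kcal/mol at B3LYP-D3(BJ)/def2-TZVP//B3LYP-D3(BJ)/def2-SVP in the gas phase, in electronic energy, above the reactant at its lowest located minimum. And what of a different functional, paired with that third basis set? There the calculation returns a barrier of 2.5 kcal/mol at M06-2X/def2-TZVP//B3LYP-D3(BJ)/def2-SVP in the gas phase, in electronic energy, above the reactant at its lowest located minimum.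

The barrier is only one end of the question. What does each level say of the product against the reactant? The geometry's own level reports a reaction energy of -40.0 kcal/mol at B3LYP-D3(BJ)/def2-SVP in the gas phase, in electronic energy, between the reactant and the product, each at its lowest located minimum. Next comes a reaction energy of -42.0 kcal/mol at B3LYP-D3(BJ)/6-31G(d)//B3LYP-D3(BJ)/def2-SVP in the gas phase, in electronic energy, between the reactant and the product, each at its lowest located minimum. The third basis set yields a reaction energy of -37.6 kcal/mol at B3LYP-D3(BJ)/def2-TZVP//B3LYP-D3(BJ)/def2-SVP in the gas phase, in electronic energy, between the reactant and the product, each at its lowest located minimum. The remaining level yields a reaction energy of -45.4 kcal/mol at M06-2X/def2-TZVP//B3LYP-D3(BJ)/def2-SVP in the gas phase, in electronic energy, between the reactant and the product, each at its lowest located minimum.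

Now the second open question: how large is each difference in the barrier, measured from the level of the geometry? Set against B3LYP-D3(BJ)/def2-SVP, B3LYP-D3(BJ)/6-31G(d)//B3LYP-D3(BJ)/def2-SVP moves the barrier, counted from the reactant at its lowest located minimum, by 0.8 kcal/mol: the two values count as about the same; both barriers are in electronic energy in the gas phase. For the third basis set, set against B3LYP-D3(BJ)/def2-SVP, B3LYP-D3(BJ)/def2-TZVP//B3LYP-D3(BJ)/def2-SVP moves the barrier, counted from the reactant at its lowest located minimum, by 0.3 kcal/mol: the two values count as about the same; both barriers are in electronic energy in the gas phase. For the remaining level, set against B3LYP-D3(BJ)/def2-SVP, M06-2X/def2-TZVP//B3LYP-D3(BJ)/def2-SVP raises the barrier, counted from the reactant at its lowest located minimum, by 1.2 kcal/mol; both barriers are in electronic energy in the gas phase.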